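Two reactions stand side by side here, the tert-butyl member, `CC(C)(C)C1([S@@H+:3][SiH2-:1])CC1>>CC(C)(C)C1([S:3][SiH3:1])CC1`, and the 4-bromophenyl member, `Brc1ccc(C2([S@H+:3][SiH2-:1])CC2)cc1>>Brc1ccc(C2([S:3][SiH3:1])CC2)cc1`. As drawn, from left to right, either reaction is a shift of a hydrogen from sulfur to silicon in the Lewis adduct of a silylene with a single thiol molecule, the second half of the insertion into the S-H bond, computed in the gas phase.

In both members the reacting core is the same. Si1 carries two hydrogens and a formal negative charge and is bonded to S3, which carries H3 and a formal positive charge. Each molecule also holds a cyclopropane ring of three carbons. One carbon of that ring is the attachment point of S3, and it also carries the one group that differs between the members. In both reactions the Si1-H3 bond forms and the S3-H3 bond breaks, in the same step. In the tert-butyl member the differing group is a tert-butyl group, a quaternary carbon with three methyl groups. In the 4-bromophenyl member it is a benzene ring joined to the cyclopropane carbon through one ring atom, with bromine on the ring atom opposite. Neither group stands on an atom that gains or loses a bond: each is attached to the ring carbon next to S3, the atom that gives up H3. In each product Si1 carries three hydrogens and remains bonded to S3, S3 is bonded to Si1 and the ring carbon, and neither atom bears a formal charge.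

Which barrier is the lower is said only for gaps over 1.0 kcal/mol; both members' barriers are counted from the reactant at its lowest located minimum; one set of geometries, from B3LYP-D3(BJ)/def2-SVP, serves both kinds of energy, and the harmonic frequencies come from there too; the numbers compared are barriers at B3LYP-D3(BJ)/def2-SVP in the gas phase; to get the zero-point-corrected energy, the harmonic vibrations' zero-point energy is added to the electronic energy. In electronic energy one finds a barrier of 17.5 kcal/mol for the tert-butyl member and of 15.2 kcal/mol for the 4-bromophenyl member; the gap is 2.3 kcal/mol, and the lower barrier is the 4-bromophenyl member's. In the zero-point-corrected energy the calculation gives 15.2 kcal/mol for the tert-butyl member and 12.9 kcal/mol for the 4-bromophenyl member; between the two lies a gap of 2.3 kcal/mol, the 4-bromophenyl member being the lower. The change from electronic energy to the zero-point-corrected energy moves the tert-butyl member's barrier by -2.3 kcal/mol and the 4-bromophenyl member's by -2.3 kcal/mol: taken as the 4-bromophenyl member's barrier less the tert-butyl member's, the gap is -2.3 kcal/mol before the change and after, the same to the tenth. Taking the counted pairs of the class together, 123 pairs of 117 reactions, a single barrier moves by a median of 2.3 kcal/mol, the gap of a pair by a median of 0.1 kcal/mol, signs left aside; eight of ten gaps stay within 0.2 kcal/mol; the order that is called in electronic energy, in 50 pairs, stands in the zero-point-corrected energy in 49, is turned round in none and is too close to call in 1; this pair is among those counted. For a further pair of this class, the estimate of the gap in the zero-point-corrected energy is the gap in electronic energy, to within 0.2 kcal/mol in eight cases of ten; a barrier by itself moves by 2.3 kcal/mol in the median, at least twice as far as a gap (0.1 kcal/mol); these numbers are on the change of the kind of energy alone, not on how true the harmonic treatment is. This pair's gap moves by 0.0 kcal/mol, within the allowance of 0.2 kcal/mol; the pair's order holds: the 4-bromophenyl member has the lower barrier in electronic energy and in the zero-point-corrected energy.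

How often such an estimate holds was counted on some computed cases of the class; for further cases it may hold less often.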